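In `C[O:7][C:2][CH2:8]c1ccccc1Cl>>C[O:7]/[CH:2]=[CH:8]/c1ccccc1Cl`, the bond to be made is H8-C2 and the bond to be broken is H8-C8. The step drawn here, read from left to right, is a 1,2-shift of hydrogen in a singlet carbene. The reactant, `C[O:7][C:2][CH2:8]c1ccccc1Cl`, is a neutral molecule with one divalent carbon, C2, which as drawn has two neighbours: the oxygen O7 and the carbon C8. C2 bears no hydrogen in this structure. O7 joins C2 to a methyl group, and this gives the carbene carbon a methoxy group. C8 is a methylene carbon with four neighbours: C2, H8, a second hydrogen and a carbon of a six-membered benzene ring. That ring carries one chlorine, on the ring carbon directly next to the one bonded to C8. H8 is therefore one of two hydrogens on the atom directly bonded to the carbene carbon, and the reacting atoms H8, C2 and C8 form a connected chain in the reactant. No atom in the drawing carries a formal charge. In the product, `C[O:7]/[CH:2]=[CH:8]/c1ccccc1Cl`, H8-C2 is the new bond and C8-C2 rises to a double bond. C2 now bears the former H8, O7 and C8, while C8 bears one hydrogen and the ring, and the double bond is drawn with O7 and the ring on opposite sides. O7-C2 is drawn as a single bond on both sides of the arrow. The methyl group, the chlorine and the ring are drawn alike in both structures.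

Gas phase, electronic energies, barriers from the reactant at its lowest located minimum; the geometries come from B3LYP-D3(BJ)/def2-SVP. This step's barrier is 19.1 kcal/mol at B3LYP/def2-SVP and 19.4 kcal/mol at B3LYP-D3(BJ)/def2-SVP: it moves by +0.3 kcal/mol. The class's own record, 117 steps computed alike: a median move of +0.3 kcal/mol, eight of ten from 0.0 kcal/mol to +1.3 kcal/mol: this step lies inside that span. A small median move, +0.3 kcal/mol: what counts on a next step of this class computed alike is the allowance, 1.0 kcal/mol around the barrier at B3LYP/def2-SVP with the median added: it held in eight of ten or more of these steps. For this step too the sum came within the allowance: 19.4 kcal/mol, 0.0 kcal/mol from its barrier at B3LYP-D3(BJ)/def2-SVP; taken as it is, the barrier at B3LYP/def2-SVP misses that at B3LYP-D3(BJ)/def2-SVP by 0.3 kcal/mol; this step is itself among the 117 steps counted.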